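`CC(=O)[C:6]#[N+:9][N-:5]C.C/[CH:8]=[N:2]/C`

We begin with the ring of five atoms in which the bonds change: N5, N9 and C6 of one molecule, N2 and C8 of the other, as in `CC(=O)[C:6]#[N+:9][N-:5]C.C/[CH:8]=[N:2]/C>>CC(=O)[C:6]1=[N:9][N:5](C)[C@@H:8](C)[N:2]1C`. As drawn, from left to right, this step is a 1,3-dipolar cycloaddition of a nitrile imine to an imine. Partner A is `C[N-:5][N+:9]#[C:6]C(C)=O`, which bears N5, C6 and N9, and partner B is `C/[CH:8]=[N:2]/C`, which bears N2 and C8.

Let us read the drawing. Two bonds form, C6-N2 and N5-C8. N2-C8 drops to a single bond. C6-N9 is drawn triple on the left and double on the right. N5-N9 is drawn as a single bond on both sides, with a formal positive charge on N9 and a formal negative charge on N5 on the left only. Around the ring, C6 carries an acetyl group, N5 and N2 each carry a methyl group, and C8 carries a methyl group and a hydrogen.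

Now the questions on the board. What do the two new bonds measure at the saddle point? The optimised structure has lengths of 2.08 Å for C6-N2 and 2.91 Å for N5-C8 at the transition state. Beside them we write C6-N2 measuring 1.41 Å at the product end of the path and N5-C8 measuring 1.47 Å.

The charges are IAO charges and the bond orders are of Wiberg's kind, in the IAO basis, at B3LYP-D3(BJ)/def2-SVP. Which of the two new bonds has come further? At the transition state, C6-N2 is further along than N5-C8. In the calculation we find C6-N2 with a bond order of 0.29 at the transition state and N5-C8 with a bond order of 0.05. The bonds of the old framework go on the board next: C6-N9 with a bond order of 1.92, N2-C8 with a bond order of 1.83 and N5-N9 with a bond order of 1.50. Where between the two ends does this point lie? The transition state is early, and on average the two forming bonds stand at 15% of their change in bond order at the transition state.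

Which partner gives electrons on the way there? Partner B has given up 0.18 e of charge at the transition state, and partner A has taken up 0.18 e of charge at the transition state. We have two orbital pairings to compare as well. The gap from the HOMO of partner A to the LUMO of partner B at B3LYP-D3(BJ)/def2-SVP, 6.6 eV, is larger than the gap from the HOMO of partner B to the LUMO of partner A at B3LYP-D3(BJ)/def2-SVP, 5.2 eV.

Let us turn to energies. Barriers are counted from the separated molecules; unless something else is named they are given in electronic energy, in the gas phase, at ωB97M-V/def2-TZVP//B3LYP-D3(BJ)/def2-SVP. What does it cost to bend each partner into shape? The electronic distortion energy of partner A at B3LYP-D3(BJ)/def2-SVP in the gas phase, 12.3 kcal/mol, is larger than that of partner B, 0.4 kcal/mol. Opposite that cost we write an electronic interaction energy of -15.0 kcal/mol between the two distorted partners at the transition state at B3LYP-D3(BJ)/def2-SVP in the gas phase.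

How high is the climb from the separated molecules? The calculation arrives at a barrier of 2.4 kcal/mol in electronic energy above the separated molecules at ωB97M-V/def2-TZVP//B3LYP-D3(BJ)/def2-SVP in the gas phase. And where does the step end? On the far side of the saddle point we come to a reaction energy in electronic energy between the separate, relaxed molecules of the two sides at ωB97M-V/def2-TZVP//B3LYP-D3(BJ)/def2-SVP in the gas phase that comes to -65.9 kcal/mol.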